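Two bonds have to be made in `F/[CH:2]=[CH:9]/[CH:3]=[CH:8]/COC/[CH:4]=[CH:7]/Cl>>F[C@H:2]1[CH:9]=[CH:3][C@H:8]2COC[C@@H:4]2[C@H:7]1Cl`: C2-C7 closes between the carbon bearing fluorine and the carbon bearing chlorine, and C8-C4 closes between the two carbons that the ether chain links. No bond breaks outright. C2-C9 drops to a single bond, C3-C8 drops to a single bond, C7-C4 drops to a single bond, and C9-C3 rises to a double bond. The product as drawn holds a six-membered carbon ring fused to a five-membered ring that contains the oxygen. As drawn, from left to right, this step is an intramolecular Diels-Alder reaction.

How high is the barrier of this step? One saddle point can be quoted as several numbers, so which kind of energy is meant, and from which starting point is it counted? A convention comes before any value: unless something else is named, an energy here is an electronic energy at ωB97M-V/def2-TZVP on geometries from B3LYP-D3(BJ)/def2-SVP in the gas phase and a barrier is counted from the reactant at its lowest located minimum. The calculation places the saddle point at a barrier of 29.7 kcal/mol at ωB97M-V/def2-TZVP//B3LYP-D3(BJ)/def2-SVP in the gas phase, in electronic energy, above the reactant at its lowest located minimum.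

Vibrations now enter, one term at a time. Zero-point energy comes next, and the calculation arrives at a barrier of 30.4 kcal/mol at ωB97M-V/def2-TZVP//B3LYP-D3(BJ)/def2-SVP in the gas phase, in electronic energy with zero-point energy, above the reactant at its lowest located minimum. The enthalpy gives a barrier of 29.1 kcal/mol at ωB97M-V/def2-TZVP//B3LYP-D3(BJ)/def2-SVP in the gas phase, in enthalpy, above the reactant at its lowest located minimum.

The free energy of activation is the difference in free energy between the saddle point and the starting minimum, the quantity that enters the rate of a step through transition-state theory. With harmonic vibrations, the calculation reaches a barrier of 33.5 kcal/mol at ωB97M-V/def2-TZVP//B3LYP-D3(BJ)/def2-SVP in the gas phase, in free energy (harmonic, 1 atm), above the reactant at its lowest located minimum. The low modes are the next choice, and their treatment yields a barrier of 32.6 kcal/mol at ωB97M-V/def2-TZVP//B3LYP-D3(BJ)/def2-SVP in the gas phase, in free energy (low modes after Grimme, 1 atm), above the reactant at its lowest located minimum. The standard state is the remaining choice: the harmonic treatment yields a barrier of 33.5 kcal/mol at ωB97M-V/def2-TZVP//B3LYP-D3(BJ)/def2-SVP in the gas phase, in free energy (harmonic, 1 M), above the reactant at its lowest located minimum, and the low-mode treatment yields a barrier of 32.6 kcal/mol at ωB97M-V/def2-TZVP//B3LYP-D3(BJ)/def2-SVP in the gas phase, in free energy (low modes after Grimme, 1 M), above the reactant at its lowest located minimum.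

From where is the barrier counted? The reactant is a single molecule, and every value so far starts from its lowest minimum. The minimum at the reactant end of the path is a starting point of its own, and from it the calculation reaches a barrier of 25.7 kcal/mol at ωB97M-V/def2-TZVP//B3LYP-D3(BJ)/def2-SVP in the gas phase, in electronic energy, above the minimum at the reactant end of the path.

Where does the step lead? The ring closure has a reaction energy of -35.2 kcal/mol at ωB97M-V/def2-TZVP//B3LYP-D3(BJ)/def2-SVP in the gas phase, in electronic energy, between the minima at the two ends of the path. The geometry method gives a reaction energy of -29.8 kcal/mol at B3LYP-D3(BJ)/def2-SVP in the gas phase, in electronic energy, between the minima at the two ends of the path.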